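Which bonds have to be made and broken, named by their atoms, in `C[C:8](C/[C:5](O)=[CH:6]\N)=[O:2]>>C[C:8]12C[C:5]1(O)[CH:6](N)[O:2]2`? A class here gathers steps in which the same bonds change; in this step a carbon-carbon bond forms, a carbon-oxygen bond forms, a carbon-carbon double bond becomes a single bond and a carbon-oxygen double bond becomes a single bond; its fellow members are steps that start from one molecule, from a public data set, recomputed here. In the steps of one class the same bonds change and the same ones share an atom; the members have at most 9 non-hydrogen atoms.

What does the reactant hold at these atoms? It is an open chain of five carbons with no ring. C8 is a ketone carbon, double-bonded to O2 and bearing a methyl group. One methylene carbon links C8 to C5. C5 bears a hydroxyl group and is double-bonded to C6, and C6 bears an amino group and one hydrogen.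

Which atoms become bonded, and what becomes of the double bonds? C5-C8 forms between a carbon of the alkene and the ketone carbon. C6-O2 forms between the other alkene carbon and the ketone oxygen. C5-C6 drops to a single bond, and C8-O2 drops to a single bond.

What is new in the product? It is a bicycle whose two rings share the new C5-C8 bond. One ring has three members: C5, C8 and the methylene carbon. The other has four: C5, C6, O2 and C8. O2 is now an ether oxygen between C8 and C6. C8 bears the methyl group, C5 the hydroxyl group, and C6 the amino group and its hydrogen.

Both barriers are electronic energies in the gas phase, counted from the minimum at the reactant end of the path, on geometries from B3LYP-D3(BJ)/def2-SVP. The barrier of this step: 68.5 kcal/mol at B3LYP/def2-SVP; 68.8 kcal/mol at B3LYP-D3(BJ)/def2-SVP; the move, +0.3 kcal/mol. The 118 steps of its class computed alike show -0.4 kcal/mol in the median for that change, eight of ten between -0.9 kcal/mol and +0.4 kcal/mol: this step lies inside that span. A small median move, -0.4 kcal/mol: the allowance is what to mind; for a next step computed alike expect the barrier at B3LYP-D3(BJ)/def2-SVP within 0.8 kcal/mol of its barrier at B3LYP/def2-SVP plus the class's median: the sum lay that near in eight of ten or more of the steps counted. Left as it stands, this step's 68.5 kcal/mol at B3LYP/def2-SVP lies 0.3 kcal/mol from its barrier at B3LYP-D3(BJ)/def2-SVP; with the median added the sum reads 68.1 kcal/mol and misses by 0.7 kcal/mol: within the allowance; here the barrier at B3LYP/def2-SVP taken as it is lies nearer than the sum. The 118 steps counted include this step.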